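`c1cc(OS(=O)(c2cccc3c2ccnc3)=O)ccc1C[C@H]1[N:5]([CH:9]2[CH2:8][CH2:2][N:4]([CH2:1][CH2:3]2)[C:7](c2cc(F)c(cc2)F)=[O:6])C(NC1=O)=O`

The rings of this molecule line up as a chain: a difluorophenyl ring, a piperidine, a hydantoin, a benzene ring and an isoquinoline. The piperidine nitrogen N4 is acylated, bonded to the carbonyl carbon C7, which carries O6 and the difluorophenyl ring. Across the piperidine, C9 is bonded to the hydantoin nitrogen N5. The hydantoin stereocentre next to N5 bears a benzyl group, and the para oxygen on that benzyl ring runs through a sulfonyl group to the carbocyclic half of the isoquinoline. Here is the drawing: `c1cc(OS(=O)(c2cccc3c2ccnc3)=O)ccc1C[C@H]1[N:5]([CH:9]2[CH2:8][CH2:2][N:4]([CH2:1][CH2:3]2)[C:7](c2cc(F)c(cc2)F)=[O:6])C(NC1=O)=O`.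

Behind geometries and energies stands OrbMol v2, which is a neural network potential. The atoms in motion follow the path C8-C2-N4-C1-C3-C9, which takes in all the piperidine atoms. No bond forms or breaks: this is a piperidine ring passing out of its chair. The aroyl group rides on N4 and the hydantoin rides on C9, and these are the places to watch as the ring folds.

The drawing leaves several questions open. How does N5 stand on C9? What shape does the ring reach at the end of the path? Does N4 keep its geometry, and how far does the amide tilt about N4-C7? What does the fold cost in energy?

In the chair, N5 on C9 is equatorial. A chair stands at the start and a boat-like form at the end. The potential imitates ωB97M-V/def2-TZVPD. The sum of the three bond angles at N4 is about 360° in the chair, 359° in the transition state and about 355° in the boat-like form. At the saddle point the tilt about N4-C7, counted from flat, comes to about 10°.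

The zero is the starting minimum, with gas-phase electronic energy. The path crosses a saddle point 6.8 kcal/mol above the start. A single starting conformer stands behind the barrier. Counted from the start, the final form is 4.1 kcal/mol higher, leaving 2.7 kcal/mol for the reverse step. Other ways out of this chair, and the other chair, were not computed.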